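How high is the barrier when this ring leaves its chair? Start with the drawing, all of it: `C[O:1][C@H:10]1[O:6][C@H:8]([CH2:3]O)[C@@H:9]([S:5][C@@H]2O[C@H](CO)[C@@H](O[C@@H]3O[C@H](CO)[C@@H](O)[C@H](O)[C@H]3O)[C@H](O)[C@H]2O)[C@H:2]([OH:7])[C@H:11]1[OH:4]`

Now read the moving part off it, which is the ring C10-C11-C2-C9-C8-O6, the sugar ring at the far end of the chain. C10 sits beside the ring oxygen O6 and carries O1, which bears a methyl group. C11 and C2 each hold a hydroxyl, O4 and O7. C8 holds the hydroxymethyl carbon C3. C9 holds S5, the sulfur that ties this ring to the next sugar ring, and a further sugar ring hangs beyond that one through an oxygen link. The step is a tetrahydropyran ring passing out of its chair. O1 on C10 is equatorial, O4 on C11 is axial, O7 on C2 is axial, S5 on C9 is axial and C3 on C8 is axial in the starting chair. A neural network potential named OrbMol v2 yielded both geometries and energies. The two minima are a chair and a twist-boat.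

Before any energies, the blind forecast. The forecaster read the ring as a pyranoside in its inverted chair, already strained at the start, with O4 and S5 pressing on each other across one face and O7 and C3 crowding each other across the opposite face. It judged that the long carbon-sulfur bonds eased that contact a little, while the thioglycosyl group still pressed against the ring. Leaving a chair costs eclipsing around the ring, but the forecaster reasoned that flattening here would splay those groups apart and pay back much of the bill early on the path. Against that relief it set the shifting interaction between O1 and O6 as O1 rotated, along with the gas-phase hydrogen bonds from O7, O4 and the hydroxymethyl hydroxyl, which had to stretch or swap partners as the ring twisted. The outer disaccharide, it thought, mostly rode along, with a little reorientation about S5. Weighing all of this, it settled on a barrier clearly below that of an ordinary chair.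

Now the calculation. Barriers count from the starting form, as gas-phase electronic energy. The path carries a barrier of 5.0 kcal/mol. The path was followed from one initial conformer. On the barrier the forecaster said 6.5 kcal/mol, which is 1.5 kcal/mol too high. My notes also list a return barrier of 4.0 kcal/mol. The second minimum sits 1.0 kcal/mol above the first. The total pucker of the ring moves from 0.52 Å through 0.51 Å in the transition state to 0.73 Å. Keep in mind that the sulfur link stays on C9 the whole way, and that start and end are drawn alike, with every bond in place. The potential stands in for ωB97M-V in def2-TZVPD. Last, two limits go in the margin of these notes. Whether this chair is the lower of the two was not computed. The step ends short of the opposite chair, which was not computed.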